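What does this ester do, bond by bond, when it splits into two molecules?

Let us begin with the drawing: `C[C@H:4](c1ccccc1)[CH2:8][O:3][CH:1]=[O:2]>>C[C:4](c1ccccc1)=[CH2:8].[O:3]=[CH:1][OH:2]`.

As drawn, from left to right, this step is an ester pyrolysis (syn elimination of an acid from a carboxylic or carbonic ester).

Take the reactant, `C[C@@H:4]([CH2:8][O:3][CH:1]=[O:2])c1ccccc1`, and read off what sits on and next to the reacting atoms. C8 is a methylene carbon, and it bears O3, the ester oxygen. C4 stands next to C8 and carries three further groups: a methyl group, a phenyl group and the hydrogen H4. With four different groups on it, C4 is a stereocentre as drawn. On the other side of O3 stands C1, the formyl carbon, which bears its own hydrogen and the carbonyl oxygen O2. Read along the chain, the reacting atoms run from H4 through C4, C8, O3 and C1 to O2, so H4 and O2 are its two ends.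

Now compare the two sides of the arrow. Two bonds break: H4-C4 and C8-O3. One bond forms: H4-O2, which joins the hydrogen from C4 to the carbonyl oxygen at the far end of the chain. The methyl group, the phenyl group and the formyl hydrogen stay attached to the atoms that carry them in the reactant. At the saddle point, the six atoms H4, C4, C8, O3, C1 and O2 form a ring.

The remaining three changes give the products. C4-C8 rises to a double bond, and this carbon pair, with the methyl and phenyl groups on C4 and a methylene end at C8, is `[CH2:8]=[C:4](C)c1ccccc1`. O3-C1 rises to a double bond and C1-O2 drops to a single bond, with the former H4 now on O2, and this is formic acid, `O=CO`.

In this class one molecule passes through the saddle point; level, geometries and harmonic frequencies: B3LYP-D3(BJ)/def2-SVP; an ideal gas, 298.15 K, 1 atm; barriers count from the reactant at its lowest located minimum.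

The Gibbs free energy of activation is the electronic barrier plus the changes in zero-point energy and thermal enthalpy, plus the entropy term, which is minus the temperature times the change in entropy.

A correction of -3.6 kcal/mol leads from 47.1 kcal/mol in electronic energy to 43.5 kcal/mol in free energy.

Four in five of 208 counted reactions of the class show a correction from -5.8 kcal/mol to -3.8 kcal/mol, median -4.8 kcal/mol; here it lies over that range.

Taking 4.8 kcal/mol off the electronic barrier of each of these reactions gave the one in free energy to within 1.0 kcal/mol in at least four cases in five: the margin to keep.

What the median correction gives here, 42.3 kcal/mol, misses the computed 43.5 kcal/mol by 1.2 kcal/mol: outside the margin.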